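Student: How high is the barrier when these two molecules close a ring, and what does the transition state look like?

Tutor: Let us start where a forecaster started who saw only the drawn structures. The forecaster pictured a four-carbon diene adding across the nitrogen-oxygen double bond in a single event. It reasoned that the nitroso nitrogen would be the more eager end of that double bond, so the new bond to nitrogen should be further developed than the new bond to oxygen at the saddle point. The forecaster thought that the fluorine would withdraw and donate at once, and it expected only a slight increase of the barrier from that. The forecaster argued that an electrophilic nitroso group should react quickly, so the climb was expected to be an easy one. Two sigma bonds would be bought with two pi bonds, so the forecaster assumed a strong release of energy and expected a transition state that comes early, with both new bonds still long and the one to oxygen the longer.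

Now to what can be read from the drawings. The reaction is `F[C:6]([CH:3]=[CH2:1])=[CH2:2].C[N:4]=[O:9]>>C[N:4]1[CH2:2][C:6](F)=[CH:3][CH2:1][O:9]1`, and partner A is `[CH2:1]=[CH:3][C:6](=[CH2:2])F`, which bears C1, C2, C3 and C6, and partner B is `C[N:4]=[O:9]`, which bears N4 and O9. C2-N4 forms and C1-O9 forms, which closes a six-membered ring in the product. In the drawn structures C2-C6 drops to a single bond, C3-C1 drops to a single bond, C6-C3 rises to a double bond, and N4-O9 drops to a single bond. The fluorine stands on C6, the neighbour of C2.

Take the geometry of the saddle point next. The reacting atoms form a ring of six atoms there, in the exo arrangement. For the bond to nitrogen the optimised structure has a C2-N4 distance of 1.93 Å at the transition state. On that length, the forecast of 2.10 Å for C2-N4 came out 0.17 Å too long. The bond to oxygen shows a C1-O9 distance of 2.25 Å. The forecast of 2.30 Å for C1-O9 came out 0.05 Å too long, which counts as a hit.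

How far have the two bonds come? A word on terms: by bond order is meant the Wiberg bond order in the IAO basis, by charge the IAO charge, at B3LYP-D3(BJ)/def2-SVP. In those terms C2-N4 has covered 50% of the way to its product bond order at the transition state, and C1-O9 has covered 29% of the way to its product bond order. Across both, on average the two forming bonds stand at 40% of their change in bond order. As for the place of the saddle point on the path, the blind forecast that the transition state would be early holds: the saddle point is early.

The energy is what remains of your question. The convention is this: barriers are counted from the separated molecules; unless something else is named they are given in electronic energy with zero-point energy, in the gas phase, at ωB97M-V/def2-TZVP//B3LYP-D3(BJ)/def2-SVP. It helps to look at the cost of bending each partner into shape, where the 22.6 kcal/mol of electronic energy to distort partner A, the 3.4 kcal/mol of electronic energy to distort partner B and the electronic interaction energy of -13.2 kcal/mol between them add up to the barrier of 12.8 kcal/mol in electronic energy above the separated molecules at B3LYP-D3(BJ)/def2-SVP in the gas phase. The calculation then finds a 25.0 kcal/mol barrier in electronic energy with zero-point energy above the separated molecules at ωB97M-V/def2-TZVP//B3LYP-D3(BJ)/def2-SVP in the gas phase. Set against that number, the blind forecast of 12.0 kcal/mol for the barrier in electronic energy with zero-point energy above the separated molecules at ωB97M-V/def2-TZVP//B3LYP-D3(BJ)/def2-SVP in the gas phase came out 13.0 kcal/mol too low.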